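Which bonds change across this step, and what stands on each side of it? On the left of `C[BH-:4](C)[O+:2]=[CH:1]CC(F)F>>C[B:4](C)[O:2][CH2:1]CC(F)F`, B4 carries two methyl groups and H4, and O2 joins B4 to C1; C1 carries one hydrogen of its own and a methylene group that ends in a difluoromethyl group. The step drawn here, read from left to right, is a hydride shift from boron to carbon in the Lewis adduct of a borane and a carbonyl compound. The left side is one molecule, the adduct of dimethylborane with an aldehyde through O2, and it has a double bond between C1 and O2. Its formal charges stand on two atoms: minus on B4 and plus on O2. The right side is one uncharged molecule, an alkoxyborane in which B4 has lost its hydrogen and C1 has become a methylene carbon bearing the former H4. New on this side is H4-C1, which forms, while B4-H4 breaks. C1-O2 drops to a single bond. All energies are electronic energies in the gas phase; the geometries come from B3LYP-D3(BJ)/def2-SVP and stay the same at both levels; by reaction energy is meant the difference between the reactant and the product, each at its lowest located minimum. From B3LYP-D3(BJ)/def2-SVP to B3LYP-D3(BJ)/def2-TZVP this step's reaction energy goes from -49.5 kcal/mol to -48.1 kcal/mol; that is a shift of +1.4 kcal/mol. Within the class, over 253 counted steps, the median shift is +1.1 kcal/mol, with eight of ten between +0.3 kcal/mol and +1.5 kcal/mol; this step is among those counted and lies inside that span. Given a further step of the class, the estimate of the reaction energy at B3LYP-D3(BJ)/def2-TZVP is the value at B3LYP-D3(BJ)/def2-SVP plus 1.1 kcal/mol, with a margin of 0.8 kcal/mol (how far the span above reaches from its median); the margin tells how well the one level can stand in for the other in this class, not how accurate either is. Applied to this step, the rule turns -49.5 kcal/mol into -48.4 kcal/mol (plus 1.1 kcal/mol); at B3LYP-D3(BJ)/def2-TZVP the calculation gives -48.1 kcal/mol; 0.3 kcal/mol apart, inside the margin.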